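What is the barrier of the step `C[O:2][C:8](=[O:7])[C:6](N)=[C:1]=[NH:9]>>[H]/[N:9]=[C:1](\[O:2]C)[C:6](N)=[C:8]=[O:7]` in two kinds of calculation on one set of geometries, where does this step stand among the steps classed with it, and what carries over to a next step of that class?

The steps classed with this one are steps that start from one molecule, taken from two public data sets and computed anew; they share one pattern of bonds with it: a carbon-oxygen bond forms, a carbon-oxygen bond breaks, a carbon-carbon single bond becomes a double bond and a carbon-carbon double bond becomes a single bond. Membership goes by the changing bonds and by which of them share an atom, not by what else the molecule bears; the largest member has 10 non-hydrogen atoms.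

C8 is the carbonyl carbon of a methyl ester: it holds O7 as its carbonyl oxygen and O2 as its ester oxygen, and O2 bears the methyl group. C6, the neighbour of C8, bears an amino group, with a single bond to C8 and a double bond to C1. C1 stands between C6 and N9 with a double bond to each, and N9 bears one hydrogen. The reactant is a ketenimine whose carbon C6 carries both the amino group and the ester group.

In the step the methoxy group passes from C8 to C1: O2-C1 forms and C8-O2 breaks. In the same step C6-C1 drops to a single bond and C8-C6 rises to a double bond. At the saddle point four of the six labelled atoms form a ring. The product is a ketene: C8 now has two neighbours, O7 and C6, and C1 bears the methoxy group beside C6 and N9.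

Both barriers are electronic energies in the gas phase, counted from the minimum at the reactant end of the path, on geometries from B3LYP-D3(BJ)/def2-SVP. This step's barrier is 32.9 kcal/mol at B3LYP/def2-SVP and 32.0 kcal/mol at B3LYP-D3(BJ)/def2-SVP: it moves by -0.9 kcal/mol. Of its class 302 steps are computed alike: for them that move has a median of -0.4 kcal/mol, and eight of ten lie between -1.1 kcal/mol and +0.2 kcal/mol: this step lies inside that span. A small median move, -0.4 kcal/mol: the allowance is what to mind; what carries over to a next step computed alike is the barrier at B3LYP/def2-SVP plus the class's median, with an allowance of 0.7 kcal/mol, as an estimate of the barrier at B3LYP-D3(BJ)/def2-SVP: the sum lay that near in eight of ten or more of the steps counted. If nothing is added, this step's barrier at B3LYP/def2-SVP is 0.9 kcal/mol off the one at B3LYP-D3(BJ)/def2-SVP; the sum with the median, 32.5 kcal/mol, is 0.5 kcal/mol off, within the allowance. This step belongs to the 302 steps counted.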